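The forecaster could see the two drawn molecules, the isoxazoline they make, and the list of bonds that change. It could see no energy, no distance and no bond order. To name the players, partner A is `C=C[C:9]#[N+:2][O-:3]`, which bears N2, O3 and C9, and partner B is `O=C/[CH:6]=[CH:5]/C(F)(F)F`, which bears C5 and C6. In partner A the carbon C9 carries a vinyl group and is tied to N2, which bears O3. In partner B the alkene carbon C6 carries the aldehyde group and C5 carries the trifluoromethyl group. As drawn, C9-C6 forms and O3-C5 forms, and a five-membered ring results, written out as `C=C[C:9]#[N+:2][O-:3].O=C/[CH:6]=[CH:5]/C(F)(F)F>>C=C[C:9]1=[N:2][O:3][C@H:5](C(F)(F)F)[C@H:6]1C=O`.

The forecaster mistook C9 for the nucleophilic end of partner A; in a nitrile oxide that end is the oxygen. It thought that the aldehyde and trifluoromethyl groups would both pull electrons from the alkene, and that this should make partner B a ready acceptor. The forecaster concluded that the carbon-carbon contact should be the tighter one at the saddle point, with the oxygen-carbon contact expected to be distinctly longer. On the energy, the forecaster argued that additions of this kind should be easy. It thought that the two pulling groups would ease this one further, while the loss of conjugation between aldehyde and alkene was expected to take some of that back. The forecaster assumed that weak contacts would stabilise the starting complex. Overall progress at the saddle point was expected to be central.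

Now to the computed geometry, where the reacting atoms make a ring of five atoms, with the aldehyde carbonyl group s-trans to the reacting double bond beside it. The optimised saddle point has C9-C6 measuring 2.20 Å at the transition state. The forecast of 2.20 Å for C9-C6 came out exactly right, which counts as a hit. The other new contact comes out as O3-C5 measuring 2.17 Å. On that distance, the forecast of 2.52 Å for O3-C5 came out 0.35 Å too long. For scale, the finished ring shows C9-C6 measuring 1.53 Å at the product end of the path and O3-C5 measuring 1.44 Å.

How far have the bonds come by then? A word on definitions: bond orders are Wiberg bond orders in the IAO basis and charges are IAO charges, at B3LYP-D3(BJ)/def2-SVP. By that count, C9-C6 has made 30% of its change in bond order at the transition state, and O3-C5 has made 29% of its change in bond order. The alkene bond of partner B stands at a bond order of 1.52 for C6-C5. As for the look of the saddle point, the blind forecast that the transition state would be central does not hold: the transition state is early.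

What does it cost to get there? Splitting the climb into its parts, the 19.6 kcal/mol of electronic energy to distort partner A, the 5.9 kcal/mol of electronic energy to distort partner B and the electronic interaction energy of -20.7 kcal/mol between them add up to the barrier of 4.8 kcal/mol in electronic energy above the separated molecules at B3LYP-D3(BJ)/def2-SVP in the gas phase. For the energies that remain, what follows is electronic energy at ωB97M-V/def2-TZVP on geometries from B3LYP-D3(BJ)/def2-SVP in the gas phase wherever nothing else is named, with each barrier counted from the complex of the two partners. The product end lies at a -40.1 kcal/mol reaction energy in electronic energy between the minima at the two ends of the path at ωB97M-V/def2-TZVP//B3LYP-D3(BJ)/def2-SVP in the gas phase. The climb itself is a barrier in electronic energy above the complex of the two partners at ωB97M-V/def2-TZVP//B3LYP-D3(BJ)/def2-SVP in the gas phase that comes to 14.3 kcal/mol. The blind forecast of 12.5 kcal/mol for the barrier in electronic energy above the complex of the two partners at ωB97M-V/def2-TZVP//B3LYP-D3(BJ)/def2-SVP in the gas phase came out 1.8 kcal/mol too low, which counts as a hit.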